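The step as drawn, `[CH2:7]=[NH+:5][CH2-:3].CCO[C:8](C)=[CH2:2]>>CCO[C@:8]1(C)[CH2:3][NH:5][CH2:7][CH2:2]1`, has only hydrogens on the end carbons C7 and C3 of the dipole and one hydrogen on its middle atom N5, while the alkene carries an ethoxy group and a methyl group on C8 and two hydrogens on C2. As drawn, from left to right, this step is a 1,3-dipolar cycloaddition of an azomethine ylide to an alkene. In the dipole, C7 is doubly bonded to N5, which bears the formal positive charge, and C3 bears the formal negative charge. Two bonds form: C7-C2 and C3-C8. C7-N5 drops to a single bond, and C2-C8 drops to a single bond. The new ring is a neutral five-membered one, with N5 as its amine nitrogen bearing one hydrogen and C8 bearing the ethoxy and methyl groups between C3 and C2. Geometries from B3LYP-D3(BJ)/def2-SVP; on them electronic energies in the gas phase, barriers from the separated molecules. The transition state computed for this step is the exo one. Endo and exo go by the alkene's methyl group here, and not by its ether group. This step's barrier reads 6.8 kcal/mol at B3LYP-D3(BJ)/def2-SVP and 9.2 kcal/mol at ωB97M-V/def2-TZVP, a move by +2.4 kcal/mol. That move has a median of +3.5 kcal/mol in its class (61 steps computed alike) and runs from +2.9 kcal/mol to +4.7 kcal/mol in eight of ten: this step lies under the lower end of that span. For a next step computed alike expect the barrier at ωB97M-V/def2-TZVP within 1.2 kcal/mol of its barrier at B3LYP-D3(BJ)/def2-SVP plus the class's median: in the class itself that held for eight of ten or more of the steps. Taken as it is, this step's barrier at B3LYP-D3(BJ)/def2-SVP misses the one at ωB97M-V/def2-TZVP by 2.4 kcal/mol; adding the median gives 10.3 kcal/mol and leaves 1.1 kcal/mol: within the allowance; that allowance is the span's longer side from the median: a step can lie beyond the end nearer the median and within the allowance. None of the 61 steps counted is this step.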